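`C/[CH:5]=[CH:2]/[CH2:9][CH2:3]/[CH:8]=[CH:4]/c1cccc(Cl)c1`

Notes to self on this step. C5 carries a methyl group and sits in a double bond to C2. C4 carries an aryl ring with a chlorine meta to the chain and sits in a double bond to C8. Between the two double bonds stand the methylene carbons C9 and C3, joined to each other, with C9 next to C2 and C3 next to C8. The step as drawn: `C/[CH:5]=[CH:2]/[CH2:9][CH2:3]/[CH:8]=[CH:4]/c1cccc(Cl)c1>>C[C@H:5]([CH:2]=[CH2:9])[C@H:4](c1cccc(Cl)c1)[CH:8]=[CH2:3]`.

As drawn, from left to right, this step is a Cope rearrangement.

C5-C4 forms and C9-C3 breaks. C2-C9 rises to a double bond and C3-C8 rises to a double bond. C5-C2 drops to a single bond and C8-C4 drops to a single bond.

What would one expect from the structures alone? The forecaster reasoned that the methyl group and the aryl ring on the ends of the forming bond would stabilise partial radical character in the allyl fragments. The forecaster expected C9-C3 to change earlier, with C5-C4 still long at the transition state. The forecaster also reasoned that the product would lose the conjugation between the aryl ring and its double bond. It reasoned that this loss would make the step endothermic, so the transition state should sit late and the barrier should lie above that of the unsubstituted parent. The forecaster expected a single transition state and no intermediate, so the path would run in one stage.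

Now the path itself: here the level is B3LYP-D3(BJ)/def2-SVP in the gas phase, energies are told in electronic energy and a barrier is measured from the minimum at the reactant end of the path, save where something else is named. Bond orders are Wiberg bond orders in the IAO basis and charges are IAO charges.

Start with C5-C4 and C9-C3. 1% into the stretch of the path in which the bonds change, the electronic energy at B3LYP-D3(BJ)/def2-SVP in the gas phase stands at 9.8 kcal/mol above the minimum at the reactant end of the path; C5-C4 is 2.59 Å long (bond order 0.05), C9-C3 is 1.61 Å long (0.93).

Where does the transition state lie? 52% of the stretch of the path in which the bonds change lies before the transition state. On its position, the blind forecast that the transition state would be late does not hold: at the transition state the two forming and breaking bonds stand, on average, at 55% of their change in bond order; under 40% counts as early and over 60% as late, so it is central; the per cent of the stretch measures something else, the place on the way. The blind forecast that the path would run in one stage holds: the path has a single stage.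

And the sequence of C9-C3 and C5-C4? The forecast that C9-C3 would change before C5-C4 along the path has the numbers leaning in its favour: the bond orders put C9-C3 ahead, though the lead is not wide enough on every measure for a firm call.

How high is the saddle point? The calculation gives a 38.9 kcal/mol barrier at ωB97M-V/def2-TZVP//B3LYP-D3(BJ)/def2-SVP in the gas phase, in electronic energy, above the minimum at the reactant end of the path. Beside it stands a 33.5 kcal/mol barrier at B3LYP-D3(BJ)/def2-SVP in the gas phase, in electronic energy, above the minimum at the reactant end of the path. The blind forecast of 35.0 kcal/mol for the barrier in electronic energy above the minimum at the reactant end of the path at B3LYP-D3(BJ)/def2-SVP in the gas phase proved 1.5 kcal/mol too high, which counts as a hit.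

Then C5-C4 and C9-C3 once more. 76% into the stretch of the path in which the bonds change, the electronic energy at B3LYP-D3(BJ)/def2-SVP in the gas phase stands at 27.0 kcal/mol above the minimum at the reactant end of the path; C5-C4 is 1.89 Å long (bond order 0.73), C9-C3 is 2.50 Å long (0.11).

The path goes on beyond the point at 76% of that stretch: the energy there is still 19.1 kcal/mol above the minimum at the product end of the path. The step comes with a reaction energy of 7.9 kcal/mol at B3LYP-D3(BJ)/def2-SVP in the gas phase, in electronic energy, between the minima at the two ends of the path.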